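I start with the groups. In `CO[c:1]1o[cH:5][cH:4][cH:2]1` the methoxy group sits on C1, next to the ring oxygen. C5, the other carbon beside that oxygen, carries only hydrogen. C2 and C4 lie between them. The ring as drawn has five atoms. In `C/[CH:3]=[CH:6]\C#N` the methyl group sits on C3 and the cyano group on C6. These two carbons share the double bond.

Now the product, `CO[C@:1]12O[C@H:5]([CH:4]=[CH:2]1)[C@H:6](C#N)[C@@H:3]2C`. C1 is bonded to C3. C5 is bonded to C6. So two bonds form: C1-C3 is a new bond, and C5-C6 is a new bond. I go round the rest. C1-C2 drops to a single bond. C4-C5 drops to a single bond. C3-C6 drops to a single bond. C2-C4 rises to a double bond. The methoxy carbon ends up next to the methyl carbon. I commit to that pairing. At the saddle point the reacting atoms form a ring of six atoms, and its shape is endo.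

The saddle point and the minima on both sides were optimised at B3LYP-D3(BJ)/def2-SVP. Every other level is a single point on those geometries. I need a convention before any energy: what follows is electronic energy at B3LYP-D3(BJ)/def2-SVP in the gas phase wherever nothing else is named, with each barrier counted from the separated molecules.

What is open? How does the barrier of this step differ once I leave the geometry's own level? Which way does each change go, and by how much?

I take the levels one by one. I begin with the level that carries the same functional name: in electronic energy in the gas phase, the change from B3LYP-D3(BJ)/def2-SVP to B3LYP/6-31G(d)//B3LYP-D3(BJ)/def2-SVP raises the barrier, counted from the separated molecules, by 9.0 kcal/mol (this shift includes the effect of dropping the dispersion correction). I keep that basis set and go on: in electronic energy in the gas phase, the change from B3LYP-D3(BJ)/def2-SVP to M06-2X/6-31G(d)//B3LYP-D3(BJ)/def2-SVP moves the barrier, counted from the separated molecules, by 0.1 kcal/mol, which counts as about the same. One level is left: in electronic energy in the gas phase, the change from B3LYP-D3(BJ)/def2-SVP to ωB97X-D/def2-TZVP//B3LYP-D3(BJ)/def2-SVP raises the barrier, counted from the separated molecules, by 6.2 kcal/mol.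

Those are the shifts. How high is the barrier itself at each level? I keep the same order of levels, and on the geometries optimised at B3LYP-D3(BJ)/def2-SVP, the saddle point's and those of the minima on both sides, the barrier in electronic energy above the separated molecules in the gas phase comes to 16.9 kcal/mol at B3LYP-D3(BJ)/def2-SVP, 25.9 kcal/mol at B3LYP/6-31G(d), 16.8 kcal/mol at M06-2X/6-31G(d) and 23.1 kcal/mol at ωB97X-D/def2-TZVP.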